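Next to the reacting atoms stand a lactone bridge and a ring carbon bearing a para-cyanophenyl group: `N#Cc1ccc([C@H]2C[C@@H:2]3[CH:7]=[CH:9][C@H:4]2[C:8](=O)[O:5]3)cc1>>O=[C:8]=[O:5].N#Cc1ccc([C@H]2C[CH:2]=[CH:7][CH:9]=[CH:4]2)cc1`. The step drawn here, read from left to right, is a retro-Diels-Alder loss of carbon dioxide from the bicyclic adduct of a 2-pyrone and an alkene. The reactant, `N#Cc1ccc([C@H]2C[C@@H:2]3[CH:7]=[CH:9][C@H:4]2[C:8](=O)[O:5]3)cc1`, is built on a carbocycle of six members, spanned by a bridge of one ring oxygen and one carbonyl carbon. The bridgeheads are C2 and C4. C2 carries a hydrogen and is bonded to O5, to the alkene carbon C7 and to the methylene carbon of the carbocycle. C4 carries a hydrogen and is bonded to the carbonyl carbon C8, to the alkene carbon C9 and to the ring carbon that bears the para-cyanophenyl group. C8 carries the carbonyl oxygen and is bonded to O5, and these atoms make up the ester group of the lactone. Two molecules stand on the product side. One is carbon dioxide, `O=[C:8]=[O:5]`, with C8 as its carbon and O5 as one of its oxygens. The other is the cyclohexadiene `N#Cc1ccc([C@@H]2[CH:4]=[CH:9][CH:7]=[CH:2]C2)cc1`, in which the carbon bearing the para-cyanophenyl group is bonded to C4 and the methylene carbon is bonded to C2. The bonds C4-C8 and C2-O5 break. C4-C9 rises to a double bond. C7-C2 rises to a double bond. C9-C7 drops to a single bond. O5-C8 rises to a double bond. All energies are electronic energies in the gas phase; one set of geometries, optimised at B3LYP-D3(BJ)/def2-SVP, serves both levels; by reaction energy is meant the difference between the separate, relaxed molecules of the two sides. The reaction energy of this step is -3.8 kcal/mol at B3LYP-D3(BJ)/def2-SVP, -2.2 kcal/mol at ωB97M-V/def2-TZVP, a shift of +1.6 kcal/mol. Among the 384 steps counted for this class, the shift has its median at +1.5 kcal/mol; +0.7 kcal/mol to +2.7 kcal/mol holds eight of ten; among those counted, this step lies inside that span. For a further step in this class, add 1.5 kcal/mol to the value at B3LYP-D3(BJ)/def2-SVP, and the result estimates its reaction energy at ωB97M-V/def2-TZVP, usually to within 1.2 kcal/mol (how far the span above reaches from its median); what the margin covers is the shift's spread among the counted steps, not the error of either level. On this step: -3.8 kcal/mol plus 1.5 kcal/mol gives -2.3 kcal/mol, where ωB97M-V/def2-TZVP gives -2.2 kcal/mol, a gap of 0.1 kcal/mol, inside the margin.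

How often such an estimate holds was counted on some computed cases of the class; for further cases it may hold less often.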